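`C[C:5](C)=[S+:2][O-:4].C[C:6]#[C:1]c1ccoc1`

When a paper gives a reaction energy for a step like this one, how far and which way does the number depend on the kind of energy behind it?

Start with the ring in which the bonds change, the five atoms C5, S2, O4, C6 and C1 on the right-hand side of this step: `C[C:5](C)=[S+:2][O-:4].C[C:6]#[C:1]c1ccoc1>>C[C:5]1(C)[S:2][O:4][C:6](C)=[C:1]1c1ccoc1`. The step drawn here, read from left to right, is a 1,3-dipolar cycloaddition of a sulfine (a thiocarbonyl oxide) to an alkyne.

The left side holds two molecules. The sulfine carries its three reacting atoms in a row, C5, S2 and O4, with a formal positive charge on S2 and a formal negative charge on O4. Two methyl groups sit on C5. In the alkyne, a triple bond joins C6 and C1. C6 bears a methyl group, and C1 bears a furan ring, attached through a carbon one atom removed from the furan oxygen.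

The right side holds one molecule, the product, and it carries no formal charges. Two bonds are new there. C5-C1 joins the sulfine carbon to the alkyne carbon that bears the furan ring, and O4-C6 joins the sulfine oxygen to the alkyne carbon that bears the methyl group. C5-S2 drops to a single bond, and C1-C6 drops to a double bond.

Energies, geometries and harmonic frequencies alike come from B3LYP-D3(BJ)/def2-SVP, gas phase; both reaction energies are taken between the separate, relaxed molecules of the two sides, the reactant side's energy being taken off the product side's; the class is one in which two molecules become one. This step's reaction energy: -56.4 kcal/mol in electronic energy, -52.3 kcal/mol with zero-point energy; the correction is +4.1 kcal/mol. Zero-point energy is what vibrations hold even at absolute zero; one molecule made from two has more vibrations than the two had together. Over all 22,029 computed steps in which two molecules become one, whatever their class, none larger than 28 non-hydrogen atoms, the median of the corrections is +4.5 kcal/mol and four in five fall between +3.4 kcal/mol and +5.6 kcal/mol; where no class is known, add 4.5 kcal/mol to the electronic reaction energy and keep a margin of 1.1 kcal/mol. That count is mostly of cycloadditions, though, and a whole class of any kind can lie outside its margin. Among 679 counted steps of this class the median correction is +4.3 kcal/mol; +3.8 kcal/mol to +4.8 kcal/mol holds four in five; this step lies inside that range. For a further step of the class: add 4.3 kcal/mol to its electronic reaction energy to obtain the one with zero-point energy; margin 0.5 kcal/mol (how far that range reaches from its median); it is the correction's spread that the margin measures: how accurate the reaction energy is at this level is another matter. Here the rule by the count of molecules yields -51.9 kcal/mol and the calculation -52.3 kcal/mol: a gap of 0.4 kcal/mol, inside that rule's margin of 1.1 kcal/mol. The class's rule yields -56.4 kcal/mol plus 4.3 kcal/mol, that is -52.1 kcal/mol, and leaves 0.2 kcal/mol to the computed -52.3 kcal/mol: inside the class's margin of 0.5 kcal/mol; on this step the class's rule is the closer of the two. A basis as small as def2-SVP describes oxidised sulfur poorly. On the same geometries the more reliable ωB97M-V/def2-TZVP gives this step an electronic reaction energy of -47.4 kcal/mol.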